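Which bonds have to be made and broken in `c1ccc([N+:3](=[CH2:8])[O-:9])cc1.FC(F)(F)[C:2]#[C:1]C(F)(F)F>>FC(F)(F)[C:2]1=[C:1](C(F)(F)F)[O:9][N:3](c2ccccc2)[CH2:8]1`, and how high is the barrier of this step?

Two bonds have to be made, C8-C2 and O9-C1, and every pair of atoms joined on the left stays joined on the right. As drawn, from left to right, this step is a 1,3-dipolar cycloaddition of a nitrone to an alkyne.

Let us read the two molecules in turn, starting with the nitrone. Its carbon C8 is a methylene end: it carries two hydrogens and a double bond to N3. N3 bears the phenyl ring, a plain ring of six carbons, and it carries a positive formal charge. O9 is bound to N3 alone and carries the negative formal charge. N3-O9 is drawn as a single bond on both sides of the arrow.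

The alkyne is a chain of four carbons. Its middle pair, C1 and C2, are joined by a triple bond, and each of the two carries a trifluoromethyl group. The two ends of the triple bond bear the same group, so the labels are what tells them apart in the drawing. C2 is the carbon that meets C8, and C1 is the carbon that meets O9.

Now for the bonds that give up order. C8-N3 drops to a single bond. C2-C1, a triple bond on the left, is drawn as a double bond on the right.

What is new in the product is a neutral ring of five atoms, closed by C8-C2 and O9-C1. C8 bears its two hydrogens between N3 and C2, N3 keeps the phenyl ring, O9 links N3 to C1, and C1 and C2 each keep their trifluoromethyl group across the ring's double bond.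

Both barriers are electronic energies in the gas phase, counted from the complex of the two partners, on geometries from B3LYP-D3(BJ)/def2-SVP. The two molecules first bind to a complex that lies 10.3 kcal/mol below them at B3LYP-D3(BJ)/def2-SVP; the saddle point lies above that complex and 5.9 kcal/mol below the separated molecules: hence the barriers here count from the complex. The depth of the complex is no sharp number here: in a double-zeta basis close partners borrow each other's basis functions, and that lowers both the complex and the transition state by a few kcal/mol against the separated molecules. The barrier of this step: 4.4 kcal/mol at B3LYP-D3(BJ)/def2-SVP; 5.6 kcal/mol at B3LYP-D3(BJ)/def2-TZVP; the move, +1.2 kcal/mol. Of its class 230 steps are computed alike: for them that move has a median of +2.1 kcal/mol, and eight of ten lie between +1.3 kcal/mol and +2.6 kcal/mol: this step lies under the lower end of that span. The barrier at B3LYP-D3(BJ)/def2-SVP with the class's median added came within 0.8 kcal/mol of the barrier at B3LYP-D3(BJ)/def2-TZVP in eight of ten or more of these steps: allow for as much on a next step of the class. For this step the sum did not come within the allowance: 6.5 kcal/mol, 0.9 kcal/mol from its barrier at B3LYP-D3(BJ)/def2-TZVP; with nothing added the two barriers lie 1.2 kcal/mol apart; this step is one of the 230 steps counted.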